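`C[C@H]1C[C@@:2]2(O)[CH2:8][C@@H:4]12>>C[C@H]1C[C:2](O)=[CH:8][CH2:4]1` Which has come furthest at the transition state: the bond from the cyclopropane methylene carbon to the migrating hydrogen, the new bond from that hydrogen to the ring-fusion carbon, or the bond shared by the two fused rings? As drawn, the reactant `C[C@H]1C[C@@:2]2(O)[CH2:8][C@@H:4]12` is a bicyclic alcohol in which a cyclopropane is fused to a cyclobutane, with the hydroxyl group on one fusion carbon and a methyl group on the cyclobutane. The product `C[C@H]1C[C:2](O)=[CH:8][CH2:4]1` is a cyclopentene bearing the hydroxyl group on its double bond. C4-H8 forms, while C8-H8 and C2-C4 break.

The Wiberg bond orders (IAO basis, at B3LYP-D3(BJ)/def2-SVP) of the bonds that change, each at the reactant end of the path, at the transition state and at the product end: C4-H8 0.00, 0.55, 0.94; C8-H8 0.95, 0.36, 0.00; C2-C4 0.93, 0.83, 0.01; C2-C8 0.96, 1.11, 1.78. With the reacting atoms joined in a ring of four atoms at the transition state, among the bonds that form or break the one furthest along at the transition state is C8-H8, which breaks, at 62% of its change in bond order; the one least far along is C2-C4, which breaks, at 10%. C8-H8 is the bond from the cyclopropane methylene carbon to the migrating hydrogen, and C2-C4 is the bond shared by the two rings of the bicycle. The synchronicity at the transition state is 0.62: it is counted only over the bonds that form or break (C4-H8, C8-H8 and C2-C4), not over those that only change their order, and 1 would mean that all of them have gone through the same share of their change in bond order.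

The IAO charges on the named atoms, at B3LYP-D3(BJ)/def2-SVP, in e, again at the reactant end of the path, the transition state and the product end: H8 0.14, 0.22, 0.11; C8 -0.30, -0.42, -0.26; C2 0.21, 0.24, 0.21; C4 -0.14, -0.19, -0.23. C8 is the methylene carbon of the cyclopropane, placed between the carbinol carbon and the other fusion carbon, and at the transition state C8 is more negative than at the reactant end of the path, by 0.12 e, and than at the product end, by 0.16 e. Signs left aside, there is more charge on the named atoms at the transition state than at the reactant end of the path or at the product end. The Wiberg orders of an atom's own changing bonds, summed at the reactant end of the path, then at the transition state, then at the product end: C8 (C8-H8 and C2-C8): 1.91, 1.47, 1.78, with its lowest value at the transition state. Lowest at the transition state, by 0.10 or more against both ends, in 95, neither lowest nor highest by that much in 5, highest in 0: that is how the sum of the orders of an atom's changing bonds stands in every 100 named atoms, in the steps computed for this set as this one was, that have two or more such bonds and are more negative at the transition state than at either end of the path; C8 is among the 95 with the lowest sum at the transition state.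

For the hydrogen transfer from C8 to C4 with opening of the bicycle, the calculation gives a barrier of 61.7 kcal/mol in electronic energy above the minimum at the reactant end of the path at ωB97M-V/def2-TZVP//B3LYP-D3(BJ)/def2-SVP in the gas phase.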